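The bonds of this step change in a ring of five atoms, and the reaction `FC(F)(F)[C:9]#[N+:8][O-:1].CN(c1ccccc1)[C:5]#[N:3]>>CN(c1ccccc1)[c:5]1[o:1][n:8][c:9](C(F)(F)F)[n:3]1` shows where those atoms come from. Three of them, C9, N8 and O1, belong to `FC(F)(F)[C:9]#[N+:8][O-:1]`, and the other two, C5 and N3, belong to `CN(c1ccccc1)[C:5]#[N:3]`. C9 carries the trifluoromethyl group and a triple bond to N8, N8 carries a formal positive charge, and O1, at the end of the chain, carries a formal negative charge. C5 and N3 make up the cyano group, and C5 is joined to a nitrogen atom that also bears a methyl group and a phenyl ring.

As drawn, from left to right, this step is a 1,3-dipolar cycloaddition of a nitrile oxide to a nitrile.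

Two bonds form, C9-N3 and O1-C5. C9 and O1 are the two ends of the chain of three atoms, and they bond to N3 and C5, the two atoms of the cyano group, so a ring closes. The drawn product `CN(c1ccccc1)[c:5]1[n:3][c:9](C(F)(F)F)[n:8][o:1]1` contains that ring: O1 is bonded to N8 and C5, N8 to C9, C9 to N3, and N3 to C5. The trifluoromethyl group stays on C9, and the nitrogen atom with the methyl and phenyl groups stays on C5. C9-N8 and N3-C5 are triple bonds on the left of the reaction, and both stay in the ring on the right.

Two questions stand open about the path: the place of the transition state and the order of the two new bonds. For the energies on that path, barriers are counted from the complex of the two partners; unless something else is named they are given in electronic energy, in the gas phase, at B3LYP-D3(BJ)/def2-SVP. For the bonds, the bond orders are of Wiberg's kind, in the IAO basis.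

Where on the path does the transition state lie? The transition state lies at 21% of the stretch of the path in which the bonds change. The pairs to read there are C9 with N3 and O1 with C5. 21% into the stretch of the path in which the bonds change, the electronic energy at B3LYP-D3(BJ)/def2-SVP in the gas phase stands at 15.5 kcal/mol above the complex of the two partners; C9-N3 is 1.93 Å long (bond order 0.35), O1-C5 is 2.67 Å long (0.12). The calculation gives a 15.5 kcal/mol barrier in electronic energy above the complex of the two partners at B3LYP-D3(BJ)/def2-SVP in the gas phase. Beside it stands an 18.0 kcal/mol barrier in electronic energy above the complex of the two partners at ωB97M-V/def2-TZVP//B3LYP-D3(BJ)/def2-SVP in the gas phase.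

How far have the two forming bonds changed at this point, by their bond orders? The two forming bonds have made 20% of their change in bond order at the transition state, on average: by that measure (under 40% early, over 60% late) it is early; where it lies on the way, in per cent of the stretch, is another measure.

Do C9-N3 and O1-C5 change together or one after the other? Along the path O1-C5 lags behind C9-N3. C9-N3 is half changed at 32% of the stretch of the path in which the bonds change, and O1-C5 is half changed at 70% of that stretch. The path has a single stage.

The bond to read next is O1-C5, with C9-N3 beside it. 51% into the stretch of the path in which the bonds change, the electronic energy at B3LYP-D3(BJ)/def2-SVP in the gas phase stands at 3.1 kcal/mol below the complex of the two partners; C9-N3 is 1.45 Å long (bond order 1.00), O1-C5 is 2.34 Å long (0.35). The point at 51% of that stretch is not the path's end: its energy stands 54.0 kcal/mol above the minimum at the product end of the path. The computed step has a reaction energy in electronic energy between the minima at the two ends of the path at B3LYP-D3(BJ)/def2-SVP in the gas phase that comes to -57.1 kcal/mol.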